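What do the drawn structures alone tell? The reactant `N#Cc1ccc[c:9]([C:4](=O)[N:5]=[N+:7]=[N-:8])c1` carries an acyl azide group on ring carbon C9: the carbonyl carbon C4 is joined to C9, to an oxygen and to N5, and N5 continues through N7 to the terminal N8. A cyano group sits on the ring, meta to C9. The products are `N#Cc1ccc[c:9]([N:5]=[C:4]=O)c1` and `[N:7]#[N:8]`. To get there, C9-C4 breaks, N5-N7 breaks and C9-N5 forms, all in the same step.

How high should the climb be? The forecaster pictured the two outer nitrogens pulling away while the ring carbon slides across from the carbonyl carbon to the inner nitrogen. It reasoned that this nitrogen would become short of electrons and that the migrating ring would help by sharing its density. The forecaster argued that the cyano group should weaken this help, and that from the meta position the penalty would stay small. It thought that a weakened conjugation in the reactant would partly offset that loss. For the reaction energy, the forecaster reasoned that the strong triple bond of dinitrogen and the cumulated isocyanate should outweigh the weak azide linkage and the carbon-carbon bond given up.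

Before any number, what convention applies? Here it is: unless something else is named, an energy here is an electronic energy at ωB97M-V/def2-TZVP on geometries from B3LYP-D3(BJ)/def2-SVP in the gas phase, and a barrier is counted from the reactant at its lowest located minimum. With that settled, the saddle point stands at a barrier of 31.9 kcal/mol in electronic energy above the reactant at its lowest located minimum at ωB97M-V/def2-TZVP//B3LYP-D3(BJ)/def2-SVP in the gas phase. On the height of the climb, the blind forecast of 28.0 kcal/mol for the barrier in electronic energy above the reactant at its lowest located minimum at ωB97M-V/def2-TZVP//B3LYP-D3(BJ)/def2-SVP in the gas phase lies 3.9 kcal/mol under the calculated value. The products come with a -53.0 kcal/mol reaction energy in electronic energy between the separate, relaxed molecules of the two sides at ωB97M-V/def2-TZVP//B3LYP-D3(BJ)/def2-SVP in the gas phase. The blind forecast of -45.0 kcal/mol for the reaction energy in electronic energy between the separate, relaxed molecules of the two sides at ωB97M-V/def2-TZVP//B3LYP-D3(BJ)/def2-SVP in the gas phase lies 8.0 kcal/mol over the calculated value.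

Which kind of energy is meant by the barrier? Adding the zero-point term yields a barrier of 28.6 kcal/mol in electronic energy with zero-point energy above the reactant at its lowest located minimum at ωB97M-V/def2-TZVP//B3LYP-D3(BJ)/def2-SVP in the gas phase. The thermal terms lead on to a barrier of 29.3 kcal/mol in enthalpy above the reactant at its lowest located minimum at ωB97M-V/def2-TZVP//B3LYP-D3(BJ)/def2-SVP in the gas phase. With the entropy included, the calculation gives a barrier of 27.1 kcal/mol in free energy (harmonic, 1 atm) above the reactant at its lowest located minimum at ωB97M-V/def2-TZVP//B3LYP-D3(BJ)/def2-SVP in the gas phase. How are soft vibrations to be treated? After Grimme, the entropy of each vibration is placed between that of a harmonic oscillator and that of a free rotor, closer to the rotor the softer the vibration, while zero-point energy and enthalpy stay harmonic. This treatment brings a barrier of 27.8 kcal/mol in free energy (low modes after Grimme, 1 atm) above the reactant at its lowest located minimum at ωB97M-V/def2-TZVP//B3LYP-D3(BJ)/def2-SVP in the gas phase. And the standard state? At the other one stands a barrier of 27.8 kcal/mol in free energy (low modes after Grimme, 1 M) above the reactant at its lowest located minimum at ωB97M-V/def2-TZVP//B3LYP-D3(BJ)/def2-SVP in the gas phase.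

What do other levels make of the same geometries? Side by side, the barrier in electronic energy above the reactant at its lowest located minimum in the gas phase, always with the saddle point and the minima on both sides as optimised at B3LYP-D3(BJ)/def2-SVP, comes to 41.3 kcal/mol at B3LYP-D3(BJ)/def2-SVP, 35.7 kcal/mol at B3LYP/6-31G(d), 38.1 kcal/mol at M06-2X/6-31G(d), 39.5 kcal/mol at PBE0-D3(BJ)/def2-TZVP and 31.9 kcal/mol at ωB97M-V/def2-TZVP. Against the geometry's own level, going from B3LYP-D3(BJ)/def2-SVP to B3LYP/6-31G(d)//B3LYP-D3(BJ)/def2-SVP, in electronic energy in the gas phase, lowers the barrier, counted from the reactant at its lowest located minimum, by 5.6 kcal/mol. Likewise, going from B3LYP-D3(BJ)/def2-SVP to M06-2X/6-31G(d)//B3LYP-D3(BJ)/def2-SVP, in electronic energy in the gas phase, lowers the barrier, counted from the reactant at its lowest located minimum, by 3.2 kcal/mol. Finally, going from B3LYP-D3(BJ)/def2-SVP to PBE0-D3(BJ)/def2-TZVP//B3LYP-D3(BJ)/def2-SVP, in electronic energy in the gas phase, lowers the barrier, counted from the reactant at its lowest located minimum, by 1.8 kcal/mol.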